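`C[C:8](C)([C:6]#[CH:5])[O:7][S@@:1](=O)c1cc(F)cc(F)c1>>C[C:8](C)=[C:6]=[CH:5][S:1](=O)(c1cc(F)cc(F)c1)=[O:7]`

`C[C:8](C)([C:6]#[CH:5])[O:7][S@:1](=O)C1CC1>>C[C:8](C)=[C:6]=[CH:5][S:1](=O)(C1CC1)=[O:7]`

As drawn, from left to right, either reaction is a [2,3] rearrangement of a propargyl sulfinate to an allenyl sulfone.

The single change between the two drawings is the group on S1: a difluorinated benzene ring in the 3,5-difluorophenyl member, a cyclopropyl ring in the cyclopropyl member. Everything else is identical. In the 3,5-difluorophenyl member, one ring carbon is joined to S1 and fluorine stands on both positions meta to that carbon. In the cyclopropyl member, S1 is joined to one carbon of a three-membered carbon ring.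

Each reactant is a propargyl sulfinate. C8 carries two methyl groups, O7 and the alkyne carbon C6; C5 is the terminal alkyne carbon and bears hydrogen. O7 links C8 to S1, and S1 also has a doubly bonded oxygen with no label, which stays as drawn.

For both members, C5-S1 forms and C8-O7 breaks. O7-S1 rises to a double bond, and C6-C8 rises to a double bond. C5-C6 is drawn triple in the reactant and double in the product. At the transition state the reacting atoms S1, O7, C8, C6 and C5 form a ring of five atoms.

The changed group stands directly on S1, an atom that gains a bond, and its own bonds stay as drawn. Each product is an allenyl sulfone: C5, C6 and C8 make up the allene, with the two methyl groups on C8, and S1 joins C5 and bears two doubly bonded oxygens and the changed group.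

Which barrier is the lower is said only for gaps over 1.0 kcal/mol; either member's barrier starts from the reactant at its lowest located minimum; both kinds of energy rest on the geometries computed at B3LYP-D3(BJ)/def2-SVP, and the harmonic frequencies are computed there too; the level B3LYP-D3(BJ)/def2-SVP and the gas phase apply to every barrier here; zero-point-corrected means that the zero-point energy of the harmonic vibrations is added to the electronic energy.

The barriers in electronic energy are 29.9 kcal/mol for the 3,5-difluorophenyl member and 31.4 kcal/mol for the cyclopropyl member, a gap of 1.5 kcal/mol with the 3,5-difluorophenyl member as the lower.

In the zero-point-corrected energy the barrier is 28.7 kcal/mol for the 3,5-difluorophenyl member and 30.3 kcal/mol for the cyclopropyl member: the two lie 1.6 kcal/mol apart, and the 3,5-difluorophenyl member has the lower barrier.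

From electronic energy to the zero-point-corrected energy the 3,5-difluorophenyl member's barrier moves by -1.2 kcal/mol and the cyclopropyl member's by -1.1 kcal/mol; taken as the cyclopropyl member's barrier less the 3,5-difluorophenyl member's, the gap is +1.5 kcal/mol in electronic energy and +1.6 kcal/mol in the zero-point-corrected energy, a move of 0.1 kcal/mol.

Among 58 counted pairs that 42 reactions of the class form, the same change of the kind of energy moves a barrier by 1.2 kcal/mol in the median and a pair's gap by 0.1 kcal/mol, sizes without sign; eight of ten gaps move by 0.6 kcal/mol or less; taken over the 14 pairs whose gap is called in electronic energy: the same order in the zero-point-corrected energy in 13, the other order in none, too close to call in 1; the class's count takes in this pair too.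

As for a further pair of this class, the gap in electronic energy carries over to the zero-point-corrected energy as it is, within 0.6 kcal/mol in eight cases of ten; a barrier by itself moves by 1.2 kcal/mol in the median, at least twice as far as a gap (0.1 kcal/mol); none of these numbers says how accurate the harmonic treatment is.

The gap of this pair moves by 0.1 kcal/mol, which lies within the 0.6 kcal/mol that covers eight cases of ten; the order of the two holds, with the 3,5-difluorophenyl member the lower in electronic energy as in the zero-point-corrected energy.

How often such an estimate holds was counted on some computed cases of the class; for further cases it may hold less often.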